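The groups on and next to the reacting atoms can be read from the reaction as drawn: `COC(=O)[N-:2][N+:9](C)=[CH2:3].CO[C:1](C)=[CH2:8]>>COC(=O)[N:2]1[N:9](C)[CH2:3][CH2:8][C@@:1]1(C)OC`. The step drawn here, read from left to right, is a 1,3-dipolar cycloaddition of an azomethine imine to an alkene. The azomethine imine `[CH2:3]=[N+:9](C)[N-:2]C(=O)OC` has a chain of three reacting atoms, N2, N9 and C3. N2 carries the formal negative charge and a methoxycarbonyl group; N9 carries the formal positive charge and a methyl group, and it is joined by a double bond to C3, a methylene carbon. The alkene `[CH2:8]=[C:1](C)OC` has two hydrogens on its end carbon C8, and C1 at the other end bears a methoxy group and a methyl group. On the product side stands one molecule, `COC(=O)[N:2]1[N:9](C)[CH2:3][CH2:8][C@@:1]1(C)OC`, with a saturated five-membered ring that runs N2, N9, C3, C8, C1 and back to N2. Two bonds are new: C3-C8 forms between the two methylene carbons, and N2-C1 forms between the nitrogen with the methoxycarbonyl group and the substituted alkene carbon. C3-N9 drops to a single bond, and C8-C1 drops to a single bond. Both formal charges are gone on the product side, and C1 is a stereocentre there. The energies are electronic, in the gas phase; only the level of the energy changes: the geometries are those of B3LYP-D3(BJ)/def2-SVP; by reaction energy is meant the difference between the separate, relaxed molecules of the two sides. This step's reaction energy reads -44.8 kcal/mol at M06-2X/def2-TZVP and -48.3 kcal/mol at ωB97M-V/def2-TZVP; that is a shift of -3.5 kcal/mol. Over 238 counted steps of this class, the same change of level shifts the reaction energy by -2.9 kcal/mol in the median, by -3.4 kcal/mol to -2.3 kcal/mol in eight of ten; among those counted, this step lies under that span. For a further step of this class, the estimate of the reaction energy at ωB97M-V/def2-TZVP is the value at M06-2X/def2-TZVP less 2.9 kcal/mol, with a margin of 0.6 kcal/mol, as far as that span reaches from the median; the margin tells how well the one level can stand in for the other in this class, not how accurate either is. On this step: -44.8 kcal/mol less 2.9 kcal/mol gives -47.7 kcal/mol; at ωB97M-V/def2-TZVP the calculation gives -48.3 kcal/mol, 0.6 kcal/mol away, inside the margin; a step beyond the span's end nearer the median can still lie inside the margin, which is the span's longer side.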